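Question: for the step `C/[N:5]=[N+:9](\C)[N-:3]C(=O)C(F)(F)F.O=[N+]([O-])[CH:4]=[CH2:2]>>C[N:5]1[N:9](C)[N:3](C(=O)C(F)(F)F)[C@@H:4]([N+](=O)[O-])[CH2:2]1`, where does the transition state lie, how high is the barrier, and what is the reaction energy?

Answer: The reacting atoms form a ring of five atoms: N5, N9 and N3 of `C/[N:5]=[N+:9](\C)[N-:3]C(=O)C(F)(F)F`, and C4 and C2 of `[CH2:2]=[CH:4][N+](=O)[O-]`. The nitrogen chain runs from N5 through N9 to N3. N5 carries a methyl group and is drawn double to N9. N9 carries the second methyl group and a formal positive charge. N3 carries a formal negative charge and a carbonyl group that bears the trifluoromethyl group. In the alkene, C4 carries the nitro group and is drawn double to C2, the methylene end. Two bonds form, N5-C2 and N3-C4. N5-N9 drops to a single bond, and C2-C4 drops to a single bond. In the product as drawn, the ring holds three nitrogen atoms in a row and two carbon atoms, and the formal charges on N9 and N3 are gone. C4 keeps the nitro group, N3 keeps its carbonyl group, and the methyl groups stay on N5 and N9. The transition state has the endo shape, with nitro as the reference group.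

The step drawn here, read from left to right, is a 1,3-dipolar cycloaddition of an azimine to an alkene.

Energies are given in electronic energy at B3LYP-D3(BJ)/def2-SVP in the gas phase, unless something else is named, and a barrier is counted from the complex of the two partners. The bond orders are of Wiberg's kind, in the IAO basis. The bonds to watch along the path are N5-C2 and N3-C4. In the calculation, at 26% of the stretch of the path in which the bonds change the electronic energy at B3LYP-D3(BJ)/def2-SVP in the gas phase is 6.5 kcal/mol above the complex of the two partners, with N5-C2 at 2.25 Å (bond order 0.20), N3-C4 at 2.47 Å (0.11).

Where does the transition state lie? The transition state comes at 49% of the stretch of the path in which the bonds change. How high is it? The calculation gives a barrier in electronic energy above the complex of the two partners at B3LYP-D3(BJ)/def2-SVP in the gas phase that comes to 11.0 kcal/mol. Beside it stands a barrier in electronic energy above the complex of the two partners at ωB97M-V/def2-TZVP//B3LYP-D3(BJ)/def2-SVP in the gas phase that comes to 15.5 kcal/mol. What do N5-C2 and N3-C4 look like there? At 49% of the stretch of the path in which the bonds change the electronic energy at B3LYP-D3(BJ)/def2-SVP in the gas phase is 11.0 kcal/mol above the complex of the two partners, with N5-C2 at 1.90 Å (bond order 0.52), N3-C4 at 2.25 Å (0.27). How far have the bond changes come at that point? Judged by how far the bond changes have come, the transition state is early. Along the path the bonds change in one stage.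

Next, look again at N5 and C2, and at N3 and C4. On the computed path, at 75% of the stretch of the path in which the bonds change the electronic energy at B3LYP-D3(BJ)/def2-SVP in the gas phase is 3.0 kcal/mol above the complex of the two partners, with N5-C2 at 1.56 Å (bond order 0.89), N3-C4 at 1.93 Å (0.58). At 75% of that stretch the path is not yet at its end: the energy there lies 33.0 kcal/mol above the minimum at the product end of the path. Between the two ends of the step stands a reaction energy in electronic energy between the minima at the two ends of the path at B3LYP-D3(BJ)/def2-SVP in the gas phase that comes to -30.0 kcal/mol.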